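In the reaction `CC(C)/[CH:7]=[S+:4]/[O-:5].C1CC1[CH:1]=[CH2:3]>>CC(C)[C@@H:7]1[S:4][O:5][C@H:1](C2CC2)[CH2:3]1`, the carbon C7 of the dipole carries an isopropyl group and one hydrogen. It is double-bonded to S4, which bears a formal positive charge and is joined to O5, the atom with the formal negative charge. On the alkene, C1 carries a cyclopropyl group and C3 is a plain methylene end. The step drawn here, read from left to right, is a 1,3-dipolar cycloaddition of a sulfine (a thiocarbonyl oxide) to an alkene. The new bonds C7-C3 and O5-C1 close a five-membered ring, while C7-S4 and C3-C1 each drop to a single bond. The transition state treated here is endo, its reacting atoms in a ring of five.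

The forecaster reasoned that the cyclopropyl group should lower the barrier by stabilising positive character developing on C1. The isopropyl group on C7 would raise it slightly. A dipole of moderate reactivity meeting an unactivated alkene would then set the scale of the climb. The forecaster argued that sigma bonds gained for pi bonds should release energy. It reasoned that the weak sulfur-oxygen single bond of the product should make the gain smaller than in an all-carbon cycloaddition. The sulfine should also give up its charge-separated stabilisation only in part.

For the calculation, energies are given in electronic energy at ωB97M-V/def2-TZVP//B3LYP-D3(BJ)/def2-SVP in the gas phase, unless something else is named, and a barrier is counted from the separated molecules. The saddle point then carries a 20.1 kcal/mol barrier in electronic energy above the separated molecules at ωB97M-V/def2-TZVP//B3LYP-D3(BJ)/def2-SVP in the gas phase. The blind forecast of 17.0 kcal/mol for the barrier in electronic energy above the separated molecules at ωB97M-V/def2-TZVP//B3LYP-D3(BJ)/def2-SVP in the gas phase came out 3.1 kcal/mol too low.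

The partners also form a complex at the reactant end of the path, and this minimum offers a second zero. The same saddle point stands at a 23.7 kcal/mol barrier in electronic energy above the complex of the two partners at ωB97M-V/def2-TZVP//B3LYP-D3(BJ)/def2-SVP in the gas phase. Between the two zeros lies a definite gap: counted from the complex of the two partners the barrier in electronic energy at B3LYP-D3(BJ)/def2-SVP in the gas phase is 7.3 kcal/mol higher than counted from the separated molecules. Keep basis-set superposition in mind: with a double-zeta basis, partners that sit close use each other's basis functions, so the complex and the saddle point both come out a few kcal/mol too low relative to the separated molecules.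

A separate question is what happens when the geometries stay fixed and only the method of the energy changes. Across the methods, the barrier in electronic energy above the separated molecules in the gas phase, always with the saddle point and the minima on both sides as optimised at B3LYP-D3(BJ)/def2-SVP, comes to 8.1 kcal/mol at B3LYP-D3(BJ)/def2-SVP, 8.7 kcal/mol at B3LYP-D3(BJ)/6-31G(d), 16.3 kcal/mol at PBE0-D3(BJ)/def2-TZVP, 22.3 kcal/mol at ωB97X-D/def2-TZVP and 20.1 kcal/mol at ωB97M-V/def2-TZVP. Each change can also be set against the level of the geometries. In electronic energy in the gas phase, the change from B3LYP-D3(BJ)/def2-SVP to B3LYP-D3(BJ)/6-31G(d)//B3LYP-D3(BJ)/def2-SVP moves the barrier, counted from the separated molecules, by 0.6 kcal/mol, which counts as about the same. In electronic energy in the gas phase, the change from B3LYP-D3(BJ)/def2-SVP to PBE0-D3(BJ)/def2-TZVP//B3LYP-D3(BJ)/def2-SVP raises the barrier, counted from the separated molecules, by 8.2 kcal/mol. In electronic energy in the gas phase, the change from B3LYP-D3(BJ)/def2-SVP to ωB97X-D/def2-TZVP//B3LYP-D3(BJ)/def2-SVP raises the barrier, counted from the separated molecules, by 14.2 kcal/mol.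

Two solvents complete the comparison, each treated with two continuum models. Going from the gas phase to a conductor-like polarizable continuum model of acetonitrile at B3LYP-D3(BJ)/def2-SVP, in electronic energy, raises the barrier, counted from the separated molecules, by 1.9 kcal/mol, and going from the gas phase to the SMD (solvation model based on density) continuum model of acetonitrile at B3LYP-D3(BJ)/def2-SVP, in electronic energy, raises the barrier, counted from the separated molecules, by 2.0 kcal/mol. Going from the gas phase to a conductor-like polarizable continuum model of toluene at B3LYP-D3(BJ)/def2-SVP, in electronic energy, raises the barrier, counted from the separated molecules, by 1.1 kcal/mol, and going from the gas phase to the SMD (solvation model based on density) continuum model of toluene at B3LYP-D3(BJ)/def2-SVP, in electronic energy, raises the barrier, counted from the separated molecules, by 1.6 kcal/mol.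

The step leads to the ring. The path has a -30.9 kcal/mol reaction energy in electronic energy between the minima at the two ends of the path at ωB97M-V/def2-TZVP//B3LYP-D3(BJ)/def2-SVP in the gas phase. The same minima carry a -36.5 kcal/mol reaction energy in electronic energy between the minima at the two ends of the path at B3LYP-D3(BJ)/def2-SVP in the gas phase. The relaxed molecules show a -37.3 kcal/mol reaction energy in electronic energy between the separate, relaxed molecules of the two sides at ωB97M-V/def2-TZVP//B3LYP-D3(BJ)/def2-SVP in the gas phase. For the overall balance, the blind forecast of -30.0 kcal/mol for the reaction energy in electronic energy between the separate, relaxed molecules of the two sides at ωB97M-V/def2-TZVP//B3LYP-D3(BJ)/def2-SVP in the gas phase came out 7.3 kcal/mol too high.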